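Start with what sits on the reacting atoms. One partner is `C/[N+:6]([CH2-:5])=[CH:1]\C#N`. Its central nitrogen N6 carries a methyl group and a formal positive charge, and it is flanked by two carbons. C5 is a bare methylene end with the formal negative charge. C1 carries one hydrogen and the cyano group, and is drawn with a double bond to N6. The other partner is propene, `C[CH:4]=[CH2:3]`. Here C3 is the unsubstituted methylene end of the double bond, and C4 is the carbon that bears the methyl group.

The product is `C[N:6]1[CH2:5][C@@H:4](C)[CH2:3][C@@H:1]1C#N`, a saturated ring of five atoms holding one nitrogen. Comparing the drawings tells which bonds have to change. C1-C3 forms, which joins the carbon with the cyano group to the methylene end of propene. C5-C4 forms, which joins the methylene end of the first partner to the methyl-bearing carbon. C3-C4 drops to a single bond, and so does C1-N6. In the ring the cyano group and the methyl group therefore end up on carbons separated by C3. At the transition state the reacting atoms form a ring of five atoms, and the arrangement studied is the exo one.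

That leaves several things open. How high is the climb? Where on the path does the top lie? Does everything happen in a single event, or is there a resting point between the two new bonds? And how far has each of the two new bonds come at the top?

Two conventions are needed for what comes next: the bond orders are of Wiberg's kind, in the IAO basis, and barriers are counted from the complex of the two partners; unless something else is named they are given in electronic energy, in the gas phase, at B3LYP-D3(BJ)/def2-SVP.

Look at the two carbon-carbon gaps near the reactant end of the path, where the distances across both gaps can be read side by side. The calculation finds that at 3% of the stretch of the path in which the bonds change the electronic energy at B3LYP-D3(BJ)/def2-SVP in the gas phase is 1.9 kcal/mol above the complex of the two partners, with C1-C3 at 2.76 Å (bond order 0.08), C5-C4 at 2.73 Å (0.09).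

The next thing to look for is the top of the energy curve. In the computed path, the transition state lies at 35% of the stretch of the path in which the bonds change. The height there comes out as a barrier of 4.9 kcal/mol in electronic energy above the complex of the two partners at B3LYP-D3(BJ)/def2-SVP in the gas phase. Re-evaluating the energy on the same geometries yields a barrier of 6.7 kcal/mol in electronic energy above the complex of the two partners at ωB97M-V/def2-TZVP//B3LYP-D3(BJ)/def2-SVP in the gas phase.

How does this position compare with the progress of the bonds? Judged by how far the bond changes have come, the transition state is early. As for the two new bonds at that point, C5-C4 and C1-C3 are about equally far along at the transition state. Is there any pause on the way across? Along the path the bonds change in one stage.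

What remains is the product side of the top. The things to watch there are again the two gaps that close the ring, now with their bond orders beside them, and the energy relative to the starting complex. On that side of the path, at 73% of the stretch of the path in which the bonds change the electronic energy at B3LYP-D3(BJ)/def2-SVP in the gas phase is 13.2 kcal/mol below the complex of the two partners, with C1-C3 at 2.07 Å (bond order 0.69), C5-C4 at 1.87 Å (0.79).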